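`C[C@@H:9]1[O:6][O:5][O:1][C@@H:2]1C`

The two ring carbons of the reactant, C2 and C9, each carry one methyl group and one hydrogen, and each has a ring oxygen as its neighbour: `C[C@@H:9]1[O:6][O:5][O:1][C@@H:2]1C>>C[CH:9]=[O:6].C/[CH:2]=[O+:1]/[O-:5]`. The step drawn here, read from left to right, is a cycloreversion of a primary ozonide to a carbonyl oxide and a carbonyl compound.

The reactant is a five-membered ring of two carbons and three oxygens. C2 and C9 are bonded directly to each other, and the oxygens form an unbroken chain running from O1 on C2, through O5 in the middle, to O6 on C9. Every ring bond is drawn as a single bond, and no atom of the reactant bears a formal charge. Both C2 and C9 are drawn as stereocentres, each with four different neighbours: methyl group, hydrogen, ring oxygen and the other ring carbon.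

Two ring bonds break: C2-C9, the carbon-carbon bond, and O5-O6, one of the two oxygen-oxygen links. The link between O1 and O5 stays in place. Cutting the ring at these two places leaves two fragments, one made of C9 and O6 with the groups on C9, the other made of C2, O1 and O5 with the groups on C2. No hydrogen shifts, and the bonds to the methyl groups stay as drawn.

In the carbonyl compound `C[CH:9]=[O:6]`, O6-C9 rises to a double bond, and O6 is now a terminal oxygen. In the carbonyl oxide `C/[CH:2]=[O+:1]/[O-:5]`, C2-O1 rises to a double bond. O1 now bears a formal positive charge, and O5, now a terminal oxygen, bears a formal negative charge. The carbonyl oxide is neutral overall, and its structure is drawn with the methyl group and O5 trans across C2-O1.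

In this class one molecule passes through the saddle point; level, geometries and harmonic frequencies: B3LYP-D3(BJ)/def2-SVP; an ideal gas, 298.15 K, 1 atm; barriers count from the reactant at its lowest located minimum. From electronic to Gibbs free energy a barrier adds three changes: zero-point energy, thermal enthalpy, and entropy times minus the temperature. In electronic energy 15.4 kcal/mol, in free energy 13.4 kcal/mol: this reaction's correction comes to -2.0 kcal/mol. Four in five of 32 counted reactions of the class show a correction from -2.5 kcal/mol to -1.6 kcal/mol, median -2.1 kcal/mol; here it lies inside that range. For a further reaction of the class: its electronic barrier less 2.1 kcal/mol, margin 0.5 kcal/mol: enough in at least four of five counted reactions. 15.4 kcal/mol less 2.1 kcal/mol leaves 13.3 kcal/mol; computed: 13.4 kcal/mol; the gap, 0.1 kcal/mol, lies inside the margin.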